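Picture yourself in the forecaster's seat. What could it see? The reactant `C=[CH:1][NH:9][C:2](C)(C)[NH:4]N`, the two products `C=[C-:1][NH+:9]=[C:2](C)C` and `N[NH2:4]`, and which bonds change. What could it not see? Any energy, any length, any number of the calculation.

Read the drawing with me. C1 is a vinylic carbon that carries H1 and is bonded to N9. N9 is bonded to C2, which bears two methyl groups and N4. In this step C1-H1 breaks, C2-N4 breaks and N4-H1 forms. The carbon fragment is drawn with a negative formal charge on C1 and a positive one on N9.

Now the reasoning. The forecaster pictured H1 passing from C1 to N4 within a small cyclic arrangement of atoms, and it thought that the bent transfer geometry would push the barrier up. The forecaster reasoned that a charge-separated carbon fragment should be costly in vacuum. It thought that the bonds built would repay only part of what the broken ones cost. The forecaster judged that the methyl groups on C2 and the lone pair on N9 would offset this only partly. The barrier should therefore exceed that of an ordinary fragmentation of this kind, the forecaster concluded. The forecaster inferred that the transition state should look like the products, with H1 expected to be pulled away from C1 and close to bonded to N4.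

So what does the calculation say? Take the hydrogen transfer to begin with. On the receiving side the optimised saddle point has N4-H1 measuring 1.10 Å at the transition state, and you can set beside it N4-H1 measuring 1.03 Å at the product end of the path. For this length, the blind forecast of 1.25 Å for N4-H1 at the transition state was 0.15 Å too long, which counts as a hit. On the giving side the path starts from C1-H1 measuring 1.09 Å at the reactant end of the path and reaches C1-H1 measuring 1.77 Å at the transition state. The forecast of 1.40 Å for C1-H1 was 0.37 Å too short. The other breaking bond goes from C2-N4 measuring 1.47 Å at the reactant end of the path to C2-N4 measuring 2.04 Å at the transition state.

How far have the bonds come? A word on the yardstick: bond orders are Wiberg bond orders in the IAO basis and charges are IAO charges, at B3LYP-D3(BJ)/def2-SVP. By that yardstick N4-H1 stands at 79% of its change in bond order at the transition state, and C1-H1 stands at 79% of its change in bond order. Next, C2-N4 stands at 62% of its change in bond order. Over all of them, on average the three forming and breaking bonds stand at 73% of their change in bond order. As to where the saddle point lies, the blind forecast that the transition state would be late holds: this is a late transition state.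

How high is the climb? You need the convention here: barriers are counted from the minimum at the reactant end of the path; unless something else is named they are given in electronic energy, in the gas phase, at ωB97M-V/def2-TZVP//B3LYP-D3(BJ)/def2-SVP. The step has a reaction energy of 59.1 kcal/mol in electronic energy between the minima at the two ends of the path at ωB97M-V/def2-TZVP//B3LYP-D3(BJ)/def2-SVP in the gas phase. The computed path shows a barrier in electronic energy above the minimum at the reactant end of the path at ωB97M-V/def2-TZVP//B3LYP-D3(BJ)/def2-SVP in the gas phase that comes to 70.6 kcal/mol. On that height, the blind forecast of 52.0 kcal/mol for the barrier in electronic energy above the minimum at the reactant end of the path at ωB97M-V/def2-TZVP//B3LYP-D3(BJ)/def2-SVP in the gas phase was 18.6 kcal/mol too low.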